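What the forecaster could see was the pair of drawn structures, the list of bonds that change, and the level and medium of the question; what it could not see was any energy, any length or any bond order from the calculation. The reactant is `[H]/[N:6]=[C:4]([CH:7]=O)\[C:1](O)=[CH:8]/N` and the product is `N[CH:8]([CH:7]=O)[C:1](O)=[C:4]=[NH:6]`. Read off the drawings, the formyl carbon C7 is attached to C4 in the reactant and to C8 in the product. The C4-C7 bond breaks and the C7-C8 bond forms. C4 bears the imine nitrogen N6, C1 bears the hydroxyl group, and C8 bears the amino group. In the reactant C1-C8 is drawn double and C1-C4 single, and in the product this is reversed, so that C4 ends with two cumulated double bonds, one to C1 and one to N6. The reacting atoms C4, C1, C8 and C7 form a ring of four atoms at the transition state.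

The forecaster pictured the formyl group passing over C1 while bound to both terminal carbons at once. It reasoned that such a shift should be costly, in the mistaken belief that the migrating carbon would become roughly pentacoordinate over the bridge; a formyl carbon bound to both terminal carbons is only tetracoordinate. The forecaster thought that the amino and hydroxyl groups would push electron density toward the migrating carbonyl carbon, and that this would take something off the barrier of an unassisted shift. The forecaster judged the cumulated product to be less stable than the conjugated reactant, so it expected a transition state that comes late. On that reasoning the old bond C4-C7 was expected to be well stretched and the new bond C7-C8 fairly advanced. The forecaster expected the breaking bond to be the longer of the two.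

The geometry comes first. In the optimised reactant minimum the bond that is to break appears as a C4-C7 distance of 1.50 Å at the reactant end of the path. At the saddle point the calculation locates a C4-C7 distance of 1.76 Å at the transition state. On this length, the forecast of 2.20 Å for C4-C7 came out 0.44 Å too long. The bond that is made ends as a C7-C8 distance of 1.53 Å at the product end of the path, and on the way there the computed structure has a C7-C8 distance of 1.78 Å at the transition state. The forecast of 2.02 Å for C7-C8 came out 0.24 Å too long. Set side by side, C7-C8 at the transition state, 1.78 Å, and C4-C7, 1.76 Å, are about the same.

How far each bond has come is a matter of bond orders, and a convention is needed for them: the bond orders are of Wiberg's kind, in the IAO basis and the charges are IAO charges, at B3LYP-D3(BJ)/def2-SVP. The migrating carbon is held by C7-C8 with a bond order of 0.63 at the transition state and C4-C7 with a bond order of 0.59. Along the three-carbon frame the analysis shows C1-C4 with a bond order of 1.14 and C1-C8 with a bond order of 1.07. In terms of progress, C7-C8 has covered 66% of the way to its product bond order, and C4-C7 has covered 41% of the way to its product bond order. For the pair, the two forming and breaking bonds have made 54% of their change in bond order on average. Regarding the position of the saddle point, the blind forecast that the transition state would be late does not hold: the transition state is central. As to the course of the path, the path runs in one stage.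

The energies remain, and their convention is this: energies are given in electronic energy at ωB97M-V/def2-TZVP//B3LYP-D3(BJ)/def2-SVP in the gas phase, unless something else is named, and a barrier is counted from the minimum at the reactant end of the path. Between the end points the calculation finds a reaction energy of 21.8 kcal/mol in electronic energy between the minima at the two ends of the path at ωB97M-V/def2-TZVP//B3LYP-D3(BJ)/def2-SVP in the gas phase. The climb to the four-membered saddle point comes out as a barrier of 73.2 kcal/mol in electronic energy above the minimum at the reactant end of the path at ωB97M-V/def2-TZVP//B3LYP-D3(BJ)/def2-SVP in the gas phase. For this quantity, the blind forecast of 38.0 kcal/mol for the barrier in electronic energy above the minimum at the reactant end of the path at ωB97M-V/def2-TZVP//B3LYP-D3(BJ)/def2-SVP in the gas phase came out 35.2 kcal/mol too low.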